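The reactant end of the path holds the azide `N#Cc1cccc([N:8]=[N+:1]=[N-:3])c1` and the alkene `CC(=O)[C:9](C)=[CH2:6]`, and as drawn no bond joins the two molecules. In the azide, the chain of N8, N1 and N3 is attached through N8 to a benzene ring, and that ring carries a cyano group meta to N8. N8 and N3 are the two ends of the chain; N1 in the middle is formally positive, and N3 is formally negative. In the alkene, C9 bears a methyl group and an acetyl group and is double-bonded to the methylene carbon C6. The product drawn for this step is `CC(=O)[C@@:9]1(C)[N:8](c2cccc(C#N)c2)[N:1]=[N:3][CH2:6]1`. The step drawn here, read from left to right, is a 1,3-dipolar cycloaddition of an azide to an alkene. Two bonds form, N8-C9 and N3-C6, so a ring of five atoms closes: N8, N1, N3, C6 and C9. C9-C6 drops to a single bond, and so does N8-N1, which leaves N1 and N3 doubly bonded in the ring. C9 then carries four different groups: the methyl group, the acetyl group, N8 and C6. The benzene ring stays on N8, and the cyano group takes no part in the drawn change.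

From here on the structures alone no longer suffice, and numbers are needed. The level is B3LYP-D3(BJ)/def2-SVP in the gas phase, the energies are given in electronic energy and a barrier is counted from the complex of the two partners, unless something else is named. By bond order is meant the Wiberg bond order in the IAO basis. At the transition state the reacting atoms form a ring of five atoms, and the carbonyl group on C9 is s-trans, with its oxygen on the side of its bond to C9 away from the double bond C9-C6. Where does the transition state lie? The transition state lies at 43% of the stretch of the path in which the bonds change. The atoms to look at there are N8 with C9 and N3 with C6. Once 43% of the stretch of the path in which the bonds change lies behind, the electronic energy at B3LYP-D3(BJ)/def2-SVP in the gas phase has come to 18.0 kcal/mol above the complex of the two partners; N8-C9 measures 2.23 Å (bond order 0.27), N3-C6 measures 2.00 Å (0.45). How far have the bond changes come at that point? Judged by how far the bond changes have come at the transition state, 37% on average (under 40% early, over 60% late), the transition state is early; the per cent of the stretch says where it lies on the way, which is another measure. How high is the barrier? The calculation gives a barrier of 18.0 kcal/mol at B3LYP-D3(BJ)/def2-SVP in the gas phase, in electronic energy, above the complex of the two partners. Beside it stands a barrier of 23.2 kcal/mol at ωB97M-V/def2-TZVP//B3LYP-D3(BJ)/def2-SVP in the gas phase, in electronic energy, above the complex of the two partners. The path has a single stage. How do the pairs N8 with C9 and N3 with C6 stand at a point past the transition state? Once 73% of the stretch of the path in which the bonds change lies behind, the electronic energy at B3LYP-D3(BJ)/def2-SVP in the gas phase has come to 6.9 kcal/mol above the complex of the two partners; N8-C9 measures 1.96 Å (bond order 0.58), N3-C6 measures 1.59 Å (0.88). The path goes on beyond the point at 73% of that stretch: the energy there is still 24.7 kcal/mol above the minimum at the product end of the path. The step comes out with a reaction energy of -17.8 kcal/mol at B3LYP-D3(BJ)/def2-SVP in the gas phase, in electronic energy, between the minima at the two ends of the path.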